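A: Take the step as drawn, `Fc1cccc(-c2ccc[n:7][c:1]2[N:3]=[N+:6]=[N-:8])c1>>Fc1cccc(-c2ccc[n:7]3[n:8][n:6][n:3][c:1]23)c1`. The azide group sits on C1 of the pyridine ring, bound through N3, with N6 in the middle of the chain and N8 at its end. C1 has two ring neighbours: N7, the ring nitrogen, and a carbon that carries the fluorinated phenyl ring.

B: What must change between the two sides?

A: N7-N8 forms. C1, N3, N6, N8 and N7 then make up a five-membered ring, fused to the six-membered pyridine ring. As drawn, from left to right, this step is an azide-tetrazole ring closure.

B: Where was the saddle point located, and how high does it stand?

A: The saddle point and the minima on both sides were optimised at B3LYP-D3(BJ)/def2-SVP. Every other level is a single point on those geometries. Barriers are counted from the reactant at its lowest located minimum; unless something else is named they are given in electronic energy, in the gas phase, at B3LYP-D3(BJ)/def2-SVP. The calculation arrives at a barrier in electronic energy above the reactant at its lowest located minimum at B3LYP-D3(BJ)/def2-SVP in the gas phase that comes to 19.5 kcal/mol.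

B: How far does that number differ from level to level? Take the other levels one by one.

A: Keeping the basis set of the optimisation, those geometries return a barrier in electronic energy above the reactant at its lowest located minimum at PBE0-D3(BJ)/def2-SVP//B3LYP-D3(BJ)/def2-SVP in the gas phase that comes to 19.9 kcal/mol. The next level on the same geometries yields a barrier in electronic energy above the reactant at its lowest located minimum at M06-2X/6-311+G(d,p)//B3LYP-D3(BJ)/def2-SVP in the gas phase that comes to 22.1 kcal/mol. One functional appears on two basis sets, with a barrier in electronic energy above the reactant at its lowest located minimum at ωB97X-D/6-311+G(d,p)//B3LYP-D3(BJ)/def2-SVP in the gas phase that comes to 20.6 kcal/mol on the one and a barrier in electronic energy above the reactant at its lowest located minimum at ωB97X-D/def2-TZVP//B3LYP-D3(BJ)/def2-SVP in the gas phase that comes to 21.4 kcal/mol on the other. The remaining level on those geometries yields a barrier in electronic energy above the reactant at its lowest located minimum at ωB97M-V/def2-TZVP//B3LYP-D3(BJ)/def2-SVP in the gas phase that comes to 19.8 kcal/mol.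

B: Now the two sides themselves. What separates them, level by level?

A: The optimisation's own level has a -1.3 kcal/mol reaction energy in electronic energy between the separate, relaxed molecules of the two sides at B3LYP-D3(BJ)/def2-SVP in the gas phase. On its basis set, the same geometries return a -5.5 kcal/mol reaction energy in electronic energy between the separate, relaxed molecules of the two sides at PBE0-D3(BJ)/def2-SVP//B3LYP-D3(BJ)/def2-SVP in the gas phase. The next entry in the series is a -3.7 kcal/mol reaction energy in electronic energy between the separate, relaxed molecules of the two sides at M06-2X/6-311+G(d,p)//B3LYP-D3(BJ)/def2-SVP in the gas phase. The pair on one functional opens with a -4.5 kcal/mol reaction energy in electronic energy between the separate, relaxed molecules of the two sides at ωB97X-D/6-311+G(d,p)//B3LYP-D3(BJ)/def2-SVP in the gas phase. Its second member has a -4.5 kcal/mol reaction energy in electronic energy between the separate, relaxed molecules of the two sides at ωB97X-D/def2-TZVP//B3LYP-D3(BJ)/def2-SVP in the gas phase. The series closes with a -5.7 kcal/mol reaction energy in electronic energy between the separate, relaxed molecules of the two sides at ωB97M-V/def2-TZVP//B3LYP-D3(BJ)/def2-SVP in the gas phase.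

B: Back to the barrier. Counted against the optimisation's own level, what is each shift, in the same order?

A: Beginning with the entry on the optimisation's basis set, in electronic energy in the gas phase, the change from B3LYP-D3(BJ)/def2-SVP to PBE0-D3(BJ)/def2-SVP//B3LYP-D3(BJ)/def2-SVP moves the barrier, counted from the reactant at its lowest located minimum, by 0.4 kcal/mol, which counts as about the same. Next, in electronic energy in the gas phase, the change from B3LYP-D3(BJ)/def2-SVP to M06-2X/6-311+G(d,p)//B3LYP-D3(BJ)/def2-SVP raises the barrier, counted from the reactant at its lowest located minimum, by 2.5 kcal/mol. For the pair on one functional, in electronic energy in the gas phase, the change from B3LYP-D3(BJ)/def2-SVP to ωB97X-D/6-311+G(d,p)//B3LYP-D3(BJ)/def2-SVP raises the barrier, counted from the reactant at its lowest located minimum, by 1.1 kcal/mol. On its second basis set, in electronic energy in the gas phase, the change from B3LYP-D3(BJ)/def2-SVP to ωB97X-D/def2-TZVP//B3LYP-D3(BJ)/def2-SVP raises the barrier, counted from the reactant at its lowest located minimum, by 1.9 kcal/mol. Finally, in electronic energy in the gas phase, the change from B3LYP-D3(BJ)/def2-SVP to ωB97M-V/def2-TZVP//B3LYP-D3(BJ)/def2-SVP moves the barrier, counted from the reactant at its lowest located minimum, by 0.2 kcal/mol, which counts as about the same.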